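The groups on and beside the reacting atoms can be read straight from the drawing: `O=C1CC[N+:1](=[CH2:4])[N-:8]1.Fc1ccccc1[C:2]#[CH:9]>>O=C1CC[N:1]2[CH2:4][C:2](c3ccccc3F)=[CH:9][N:8]12`.

As drawn, from left to right, this step is a 1,3-dipolar cycloaddition of an azomethine imine to an alkyne.

One reactant is `O=C1CC[N+:1](=[CH2:4])[N-:8]1`. N1 carries the formal positive charge and is doubly bonded to C4, a methylene carbon outside the ring. N8 carries the formal negative charge, bears no hydrogen and is bonded directly to N1. Its other neighbour is a carbonyl carbon. The ring of this molecule is five-membered: two nitrogens, a carbonyl carbon and two methylene carbons. The two ring methylene carbons lie between the carbonyl carbon and N1.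

The other reactant, `Fc1ccccc1[C:2]#[CH:9]`, is a benzene ring with a fluorine atom and an ethynyl group on neighbouring ring carbons. C2 is the alkyne carbon bonded to that benzene ring, and C9 is the alkyne carbon at the end of the chain, with one hydrogen.

The product side holds one molecule, `O=C1CC[N:1]2[CH2:4][C:2](c3ccccc3F)=[CH:9][N:8]12`. It is bicyclic: two five-membered rings share a nitrogen-nitrogen bond. Two bonds are new, C4-C2 and N8-C9, and the new ring runs through N1, C4, C2, C9 and N8. No connection between atoms of either reactant is gone. C4-N1 drops to a single bond, and N1 and N8 carry no formal charge in the product. C2-C9, a triple bond in the alkyne, is a double bond in the product, with the fluorinated benzene ring on C2 and one hydrogen on C9.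

One set of geometries, optimised at B3LYP-D3(BJ)/def2-SVP, serves both levels; all energies are electronic energies in the gas phase; a reaction energy is the difference between the separate, relaxed molecules of the two sides.

This step's reaction energy is -63.9 kcal/mol at B3LYP-D3(BJ)/def2-SVP and -54.1 kcal/mol at B3LYP-D3(BJ)/def2-TZVP; the shift is +9.8 kcal/mol.

Among the 448 steps counted for this class, the shift has a median of +9.2 kcal/mol, eight of ten from +8.2 kcal/mol to +10.2 kcal/mol; this step, one of those counted, lies inside that span.

For a further step in this class, its reaction energy at B3LYP-D3(BJ)/def2-SVP plus 9.2 kcal/mol stands for the one at B3LYP-D3(BJ)/def2-TZVP, allowing 1.0 kcal/mol (how far that span reaches from its median); it is the shift's spread that the margin measures: how near either level comes to the true value is another matter.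

On this step: -63.9 kcal/mol plus 9.2 kcal/mol gives -54.7 kcal/mol; the calculation at B3LYP-D3(BJ)/def2-TZVP has -54.1 kcal/mol, a gap of 0.6 kcal/mol, inside the margin; without the median shift the two values lie 9.8 kcal/mol apart.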